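What do the drawn structures say before any energy is known? In the diene `[CH2:5]=[C:2](C)/[CH:7]=[CH:9]/Cl` a methyl group sits on C2 and a chlorine atom on C9, while C5 is a plain methylene end. In `[CH2:4]=[CH:1]C(N)=O` the amide group sits on C1, and C4 is the unsubstituted end. The product `C[C:2]1=[CH:7][C@H:9](Cl)[CH2:4][C@@H:1](C(N)=O)[CH2:5]1` shows what has to happen: C5-C1 forms and C9-C4 forms, and C2-C7 rises to a double bond, while C5-C2, C7-C9 and C4-C1 drop to single bonds. The reacting atoms form a ring of six atoms at the transition state, which is exo.

How high should the climb be? The forecaster reasoned that the amide group pulls electron density out of the alkene of its partner, though it thought an ester or aldehyde would do so more strongly. It reasoned that the methyl group feeds the diene somewhat, and it expected the chlorine to do little to the rate. A barrier typical of a moderately activated cycloaddition of this kind was expected. For the reaction energy the forecaster argued that two pi bonds become two sigma bonds, and it expected the lost conjugation of both partners to take something back.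

A number needs its convention: energies are given in electronic energy at ωB97M-V/def2-TZVP//B3LYP-D3(BJ)/def2-SVP in the gas phase, unless something else is named, and a barrier is counted from the separated molecules. The saddle point then stands at a barrier of 18.1 kcal/mol in electronic energy above the separated molecules at ωB97M-V/def2-TZVP//B3LYP-D3(BJ)/def2-SVP in the gas phase. On the height of the climb, the blind forecast of 21.0 kcal/mol for the barrier in electronic energy above the separated molecules at ωB97M-V/def2-TZVP//B3LYP-D3(BJ)/def2-SVP in the gas phase came out 2.9 kcal/mol too high. The two sides of the step are linked by a reaction energy in electronic energy between the separate, relaxed molecules of the two sides at ωB97M-V/def2-TZVP//B3LYP-D3(BJ)/def2-SVP in the gas phase that comes to -50.3 kcal/mol. The blind forecast of -38.0 kcal/mol for the reaction energy in electronic energy between the separate, relaxed molecules of the two sides at ωB97M-V/def2-TZVP//B3LYP-D3(BJ)/def2-SVP in the gas phase came out 12.3 kcal/mol too high.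

Which kind of energy is meant? Zero-point energy is the vibrational energy that a molecule keeps even in its lowest state. With it the calculation gives a barrier of 19.6 kcal/mol in electronic energy with zero-point energy above the separated molecules at ωB97M-V/def2-TZVP//B3LYP-D3(BJ)/def2-SVP in the gas phase. Next comes a barrier of 19.0 kcal/mol in enthalpy above the separated molecules at ωB97M-V/def2-TZVP//B3LYP-D3(BJ)/def2-SVP in the gas phase. The free energy brings a barrier of 32.3 kcal/mol in free energy (harmonic, 1 atm) above the separated molecules at ωB97M-V/def2-TZVP//B3LYP-D3(BJ)/def2-SVP in the gas phase. What does the treatment of the low modes do? It leads to a barrier of 33.2 kcal/mol in free energy (low modes after Grimme, 1 atm) above the separated molecules at ωB97M-V/def2-TZVP//B3LYP-D3(BJ)/def2-SVP in the gas phase. With the other standard state one finds a barrier of 31.3 kcal/mol in free energy (low modes after Grimme, 1 M) above the separated molecules at ωB97M-V/def2-TZVP//B3LYP-D3(BJ)/def2-SVP in the gas phase.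

From where is the count taken? The two partners can form a complex, and from there the same saddle point means a barrier of 21.3 kcal/mol in electronic energy above the complex of the two partners at ωB97M-V/def2-TZVP//B3LYP-D3(BJ)/def2-SVP in the gas phase.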